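`[CH:4]#[CH:6].C1CC1O[BH:5]OC1CC1>>C1CC1O[B:5](OC1CC1)[CH:4]=[CH2:6]`

`[CH:4]#[CH:6].CCO[BH:5]OCC>>CCO[B:5](OCC)[CH:4]=[CH2:6]`

Read from left to right, both reactions drawn here are of one class: each is a hydroboration of an alkyne by a free monomeric borane, boron and hydrogen adding to one side over four centres.

The alkyne is the same in both reactions: C4 and C6 are joined by a triple bond, and each carbon carries one hydrogen. The core of the borane is also the same: B5 carries H5 and two oxygen atoms, and it has three bonds in all. The bond changes are shared as well. C4-B5 forms, C6-H5 forms and B5-H5 breaks, so two bonds form and one breaks. C4-C6 is a triple bond in the alkyne and a double bond in the product. The one group that is changed is the alkyl group on oxygen, and it occurs twice in each borane. The cyclopropyl member has a cyclopropyl group on each oxygen, a ring of three carbon atoms. The ethyl member has an ethyl group, an open chain of two carbon atoms, in that position. This group stands on no reacting atom but on an atom next to one: the oxygen is what is bonded to B5, and the group lies one atom further off. Each product is a vinylboronic ester, with B5 bonded to C4 and still bearing both oxygen atoms; C6 is the terminal carbon and carries the former H5. The cyclopropyl member gives the dicyclopropyl ester and the ethyl member the diethyl ester.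

A gap is called only where it is larger than 1.0 kcal/mol; a barrier means, for both members, the height above the separated molecules; each structure is the one optimised in the gas phase, with the solvent model added by a single-point calculation; the kind of energy and the level stay the same throughout: electronic energy, at B3LYP-D3(BJ)/def2-SVP. In the gas phase the barrier is 29.6 kcal/mol for the cyclopropyl member and 33.2 kcal/mol for the ethyl member, a gap of 3.6 kcal/mol with the cyclopropyl member as the lower. The cyclopropyl member comes to a barrier of 28.0 kcal/mol in a conductor-like polarizable continuum model of acetonitrile, the ethyl member to one of 32.2 kcal/mol: the two lie 4.2 kcal/mol apart, and the cyclopropyl member has the lower barrier. The barriers move by -1.6 kcal/mol for the cyclopropyl member and by -1.0 kcal/mol for the ethyl member between the gas phase and the conductor-like model of acetonitrile; with its sign, as the ethyl member's barrier less the cyclopropyl member's, the gap reads +3.6 kcal/mol and then +4.2 kcal/mol: a move of 0.6 kcal/mol. With 37 pairs of 43 reactions of this class counted, by size, the median move is 1.0 kcal/mol for a barrier and 0.5 kcal/mol for a gap, and eight gaps of ten move by 1.3 kcal/mol or less; 30 of the pairs have a gap that is called in the gas phase: in the conductor-like model of acetonitrile the order is kept in 30 of these, turned round in none and too close to call in none; this pair is one of those counted. Where a further pair of the class comes in, the gap in the gas phase carries over to the conductor-like model of acetonitrile as it is, within 1.3 kcal/mol in eight cases of ten; the barriers themselves move at least twice as far: 1.0 kcal/mol in the median against 0.5 kcal/mol; how true the continuum model is lies outside these numbers. The gap of this pair moves by 0.6 kcal/mol, which lies within the 1.3 kcal/mol that covers eight cases of ten; and the order stands: the lower barrier is the cyclopropyl member's in the gas phase and in the conductor-like model of acetonitrile.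

How often such an estimate holds was counted on some computed cases of the class; for further cases it may hold less often.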